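Start with the ring of five atoms in which the bonds change, which you find on the right-hand side of this reaction: `[N-:7]=[N+:4]=[O:8].CC(=O)OC[CH:9]=[C:2](C)C>>CC(=O)OC[C@H:9]1[N:7]=[N:4][O:8][C:2]1(C)C`. The step drawn here, read from left to right, is a 1,3-dipolar cycloaddition of nitrous oxide to an alkene.

What do you have on the left? The first molecule is `[N-:7]=[N+:4]=[O:8]`, three atoms N7, N4 and O8 joined by two double bonds as drawn, with the negative formal charge on N7 and the positive one on N4. The second is `CC(=O)OC[CH:9]=[C:2](C)C`, an acetate ester whose alkene carbons are C9 and C2. And on the right? You have one neutral molecule, `CC(=O)OC[C@H]1N=NOC1(C)C`, with both formal charges gone.

Which bonds are new? O8-C2 forms, joining the oxygen end to the carbon that bears two methyl groups, and N7-C9 forms, joining the terminal nitrogen to the carbon that bears a hydrogen and the methylene of the acetate side chain. Which bonds are gone? No pair of bonded atoms comes apart as drawn: C2-C9 drops to a single bond, and O8-N4 drops to a single bond. What does the drawing add at the reacting carbons? C9 is a stereocentre in the product, and the drawing gives it one configuration.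

A single level serves throughout, B3LYP-D3(BJ)/def2-SVP in the gas phase, for geometries and harmonic frequencies too; the class is one in which two molecules become one; both reaction energies are differences between the separate, relaxed molecules of the two sides, product side less reactant side; each species counts as an ideal gas at 1 atm, 298.15 K. This step has an electronic reaction energy of -9.2 kcal/mol; in free energy it stands at 6.0 kcal/mol: a correction of +15.2 kcal/mol. Two molecules end as one, so free motion has turned into vibration: the entropy term alone comes to +13.4 kcal/mol; beside the entropy term stands +1.8 kcal/mol of zero-point energy and thermal enthalpy. Across all classes, over 22,021 computed steps in which two molecules become one (none larger than 28 non-hydrogen atoms), +18.1 kcal/mol is the median correction, and from +16.1 kcal/mol to +19.7 kcal/mol lie four in five; for a similar step of a class not counted here: add 18.1 kcal/mol to its electronic reaction energy; margin 2.0 kcal/mol. That count is mostly of cycloadditions, though, and a whole class of any kind can lie outside its margin, often at about 15 kcal/mol. +14.3 kcal/mol is the median correction of 152 counted steps of this one class; four in five of them lie from +13.6 kcal/mol to +15.3 kcal/mol; this step's own correction lies inside that range. On a further step of the class the estimate of the reaction energy in free energy is its electronic reaction energy plus 14.3 kcal/mol, give or take 1.0 kcal/mol (how far that range reaches from its median); neither margin says how accurate a reaction energy is at this level: each measures the spread of the correction. The coarser rule, worked on this step, gives 8.9 kcal/mol where the calculation has 6.0 kcal/mol: 2.9 kcal/mol apart, outside the coarser rule's margin of 2.0 kcal/mol. By the class's median, -9.2 kcal/mol plus 14.3 kcal/mol, the estimate for this step is 5.1 kcal/mol: a gap of 0.9 kcal/mol to the computed 6.0 kcal/mol, inside the class's margin of 1.0 kcal/mol; of the two the class's rule lands nearer.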